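In `CC(C)/[CH:9]=[S+:2]/[O-:1].C[CH:5]=[CH2:3]>>CC(C)[C@H:9]1[S:2][O:1][C@@H:5](C)[CH2:3]1`, C9 carries an isopropyl group and one hydrogen and is double-bonded to S2, and S2 bears a formal positive charge and the formally negative O1. On the alkene, C5 carries a methyl group and C3 is a methylene end. As drawn, from left to right, this step is a 1,3-dipolar cycloaddition of a sulfine (a thiocarbonyl oxide) to an alkene. Partner A is `CC(C)/[CH:9]=[S+:2]/[O-:1]`, which bears O1, S2 and C9, and partner B is `[CH2:3]=[CH:5]C`, which bears C3 and C5. Two bonds form, C9-C3 and O1-C5, and these close a five-membered ring of C9, S2, O1, C5 and C3. C9-S2 and C3-C5 each drop to a single bond.

The forecaster reasoned that the positively charged sulfur would make C9 the electrophilic end of the dipole. It reasoned that O1 would be the less reactive end. The forecaster thought that C3 would carry the larger coefficient in the occupied frontier orbital of partner B, and that the methyl group on C5 would stabilise positive character there. The forecaster argued that the secondary carbon C5 would hold the oxygen end back further. It concluded that C9-C3 should be further along than O1-C5 at the transition state, with C9-C3 the shorter of the two distances. The forecaster judged that a stabilised dipole and an unpolarised alkene would not add especially fast. It also reasoned that the ring closure would have to bring the isopropyl-bearing carbon near the methyl-bearing carbon. Counting from the weakly bound complex was expected to lower the starting point of the climb.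

The optimised saddle point has C9-C3 at 2.19 Å and O1-C5 at 2.29 Å at the transition state. The forecast of 2.15 Å for C9-C3 came out 0.04 Å too short, which counts as a hit. At the oxygen end, the forecast of 2.40 Å for O1-C5 came out 0.11 Å too long, which counts as a hit. The product end of the path has a C9-C3 distance of 1.54 Å at the product end of the path and an O1-C5 distance of 1.44 Å.

How far has each bond come? The bond orders are of Wiberg's kind, in the IAO basis and the charges are IAO charges, at B3LYP-D3(BJ)/def2-SVP. The bond order of C9-C3 at the transition state, 0.40, is larger than that of O1-C5, 0.26. In the calculation, C9-C3 has covered 39% of the way to its product bond order at the transition state, and O1-C5 has covered 28% of the way to its product bond order. The blind forecast that C9-C3 would be further along than O1-C5 at the transition state has the numbers leaning in its favour: they put C9-C3 ahead, though not by enough on every measure for a firm call. The two drawn double bonds stand at a C9-S2 bond order of 1.31 at the transition state and a C3-C5 bond order of 1.55. The two forming bonds have made 33% of their change in bond order on average, and the transition state is early. The path has a single stage.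

Which partner gives electrons? Partner B has given up 0.10 e of charge at the transition state, and partner A has taken up 0.10 e of charge at the transition state. The frontier orbitals of the separate partners stand beside this charge shift: the gap from the HOMO of partner A to the LUMO of partner B at B3LYP-D3(BJ)/def2-SVP, 7.1 eV, is larger than the gap from the HOMO of partner B to the LUMO of partner A at B3LYP-D3(BJ)/def2-SVP, 5.1 eV.

How high is the climb to this saddle point? Barriers are counted from the complex of the two partners; unless something else is named they are given in electronic energy, in the gas phase, at ωB97M-V/def2-TZVP//B3LYP-D3(BJ)/def2-SVP. The calculation gives a barrier in electronic energy above the complex of the two partners at ωB97M-V/def2-TZVP//B3LYP-D3(BJ)/def2-SVP in the gas phase that comes to 21.2 kcal/mol. The blind forecast of 24.5 kcal/mol for the barrier in electronic energy above the complex of the two partners at ωB97M-V/def2-TZVP//B3LYP-D3(BJ)/def2-SVP in the gas phase came out 3.3 kcal/mol too high.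

What does it cost to bend each partner into shape? The electronic distortion energy of partner B at B3LYP-D3(BJ)/def2-SVP in the gas phase, 7.4 kcal/mol, is smaller than that of partner A, 14.1 kcal/mol. Against that cost stands an electronic interaction energy of -13.3 kcal/mol between the two distorted partners at the transition state at B3LYP-D3(BJ)/def2-SVP in the gas phase.

Where does the step end? Between its two end points the calculation finds a -32.8 kcal/mol reaction energy in electronic energy between the minima at the two ends of the path at ωB97M-V/def2-TZVP//B3LYP-D3(BJ)/def2-SVP in the gas phase.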